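Which bonds have to be made and broken here? Read the labels in `Fc1cc(F)cc([C:9]#[N+:6][CH-:8][C:5](C(F)(F)F)=[CH2:2])c1>>Fc1cc(F)cc([C:9]2=[N:6][CH:8]=[C:5](C(F)(F)F)[CH2:2]2)c1`. C9-C2 is the one new bond, and no bond is lost outright. C8-C5 rises to a double bond, C5-C2 drops to a single bond, and C9-N6 goes from the triple bond drawn on the left to the double bond drawn on the right. Now look at the formal charges: you see a plus on N6 and a minus on C8 in the reactant, and neither in the product. The difluorophenyl ring stays on C9, and the trifluoromethyl group stays on C5. What do you get at the end? A five-membered ring.

The step drawn here, read from left to right, is a 1,5-electrocyclisation of a C-vinyl nitrile ylide.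

So how high is the barrier to closing C9-C2? And does one saddle point give you one number, or several? To answer that, you have to fix the terms. The level is ωB97M-V/def2-TZVP//B3LYP-D3(BJ)/def2-SVP in the gas phase, the energies are given in electronic energy and a barrier is counted from the reactant at its lowest located minimum, unless something else is named.

Start with the bare electronic energy. The saddle point lies at a 9.4 kcal/mol barrier at ωB97M-V/def2-TZVP//B3LYP-D3(BJ)/def2-SVP in the gas phase, in electronic energy, above the reactant at its lowest located minimum. What happens when you bring in the zero-point energy? You read a 9.0 kcal/mol barrier at ωB97M-V/def2-TZVP//B3LYP-D3(BJ)/def2-SVP in the gas phase, in electronic energy with zero-point energy, above the reactant at its lowest located minimum. You can also view this change at the geometry level. At B3LYP-D3(BJ)/def2-SVP in the gas phase, electronic energy with zero-point energy in place of electronic energy moves the barrier, counted from the reactant at its lowest located minimum, by 0.4 kcal/mol: the two values count as about the same.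

Next comes enthalpy, so let us be clear about the term. The enthalpy of activation is the enthalpy difference between the transition state and the reactant, which means the electronic energy difference plus the zero-point and thermal energies and the pressure-volume term. For this step the calculation places the climb in enthalpy at an 8.5 kcal/mol barrier at ωB97M-V/def2-TZVP//B3LYP-D3(BJ)/def2-SVP in the gas phase, in enthalpy, above the reactant at its lowest located minimum. Here is the same comparison at the geometry level. At B3LYP-D3(BJ)/def2-SVP in the gas phase, enthalpy in place of electronic energy moves the barrier, counted from the reactant at its lowest located minimum, by 0.9 kcal/mol: the two values count as about the same.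

And free energy? With every vibration treated as harmonic, you have a 9.6 kcal/mol barrier at ωB97M-V/def2-TZVP//B3LYP-D3(BJ)/def2-SVP in the gas phase, in free energy (harmonic, 1 atm), above the reactant at its lowest located minimum. What if you treat the low modes differently? Then the step shows a 9.4 kcal/mol barrier at ωB97M-V/def2-TZVP//B3LYP-D3(BJ)/def2-SVP in the gas phase, in free energy (low modes after Grimme, 1 atm), above the reactant at its lowest located minimum.

One choice remains, the standard state. Switch it, and the harmonic treatment shows a 9.6 kcal/mol barrier at ωB97M-V/def2-TZVP//B3LYP-D3(BJ)/def2-SVP in the gas phase, in free energy (harmonic, 1 M), above the reactant at its lowest located minimum. With the low modes treated after Grimme, you arrive at a 9.4 kcal/mol barrier at ωB97M-V/def2-TZVP//B3LYP-D3(BJ)/def2-SVP in the gas phase, in free energy (low modes after Grimme, 1 M), above the reactant at its lowest located minimum.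

Where does the step lead, once you are past the saddle point? Look at the two ends of the path.

The step has a reaction energy of -52.8 kcal/mol at ωB97M-V/def2-TZVP//B3LYP-D3(BJ)/def2-SVP in the gas phase, in electronic energy, between the minima at the two ends of the path.

The geometry level has a reaction energy of -45.0 kcal/mol at B3LYP-D3(BJ)/def2-SVP in the gas phase, in electronic energy, between the minima at the two ends of the path.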